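Look at what sits on the reacting atoms in `CC(C)[C:1]1=[CH:2][C:4](=O)[C@H:6]1Cl>>CC(C)/[C:1]([CH:2]=[C:4]=O)=[CH:6]/Cl`: C1 carries an isopropyl group, C2 carries one hydrogen, C4 carries the carbonyl oxygen, and C6, a stereocentre, carries a chlorine and a hydrogen. The step drawn here, read from left to right, is an electrocyclic ring opening of a cyclobutenone to a vinylketene. What is each molecule? On the left you have a four-membered ring with a ketone and one ring double bond. On the right you have an open chain with a ketene at one end and a chlorine-bearing alkene carbon at the other. Which bond is gone? C4-C6 breaks, and you can see that this is the bond that held the ring shut. And what is new on the product side? C1-C6 rises to a double bond, and C4-C2 rises to a double bond. C2-C1, the double bond of the ring, drops to a single bond. A reaction energy is the difference between the reactant and the product, each at its lowest located minimum; the energies are electronic, in the gas phase; both levels are run on one set of geometries, from B3LYP-D3(BJ)/def2-SVP. This step's reaction energy reads -3.0 kcal/mol at B3LYP-D3(BJ)/def2-SVP and -0.7 kcal/mol at ωB97M-V/def2-TZVP; that is a shift of +2.3 kcal/mol. Within the class, over 919 counted steps, shifts run from +1.2 kcal/mol to +4.1 kcal/mol in eight cases of ten, with a median of +2.6 kcal/mol; among those counted, this step lies inside that span. For a further step of this class, add 2.6 kcal/mol to its reaction energy at B3LYP-D3(BJ)/def2-SVP to estimate the one at ωB97M-V/def2-TZVP, with a margin of 1.5 kcal/mol, as far as that span reaches from the median; what the margin covers is the shift's spread among the counted steps, not the error of either level. Worked on this step, -3.0 kcal/mol plus 2.6 kcal/mol makes -0.4 kcal/mol, where ωB97M-V/def2-TZVP gives -0.7 kcal/mol, 0.3 kcal/mol away, inside the margin.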